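The step `C=CC[N+:1](=[CH2:2])[O-:7].C[C:9]([N+](=O)[O-])=[CH2:6]>>C=CC[N:1]1[CH2:2][CH2:6][C@:9](C)([N+](=O)[O-])[O:7]1` has two new bonds to make, C2-C6 and O7-C9, and no bond breaks outright. Two double bonds give way: C2-N1 drops to a single bond, and C6-C9 drops to a single bond.

What does each reactant bring? In `C=CC[N+:1](=[CH2:2])[O-:7]`, N1 carries the allyl group, a double bond to the methylene carbon C2, and a single bond to O7. N1 bears a formal positive charge and O7 a formal negative charge. In `[CH2:6]=[C:9](C)[N+](=O)[O-]`, C9 carries the methyl group and the nitro group, and a double bond joins it to the methylene end C6.

Which end meets which? C2 joins C6, so the two methylene carbons become neighbours. O7 joins C9, the carbon that holds the methyl and nitro groups.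

What ring comes out? In `C=CC[N:1]1[CH2:2][CH2:6][C@:9](C)([N+](=O)[O-])[O:7]1`, the ring has five atoms, and going round it they run N1, C2, C6, C9, O7, with O7 bonded to N1. C2 and C6 each keep two hydrogens. C9 now has four different substituents: the methyl group, the nitro group, C6 and O7. The product is drawn with one configuration at that carbon.

What happens to the formal charges and the other groups? N1 and O7 bear no formal charge in the product, and the formal charges that remain stand on the nitro group. The double bond of the allyl group is drawn unchanged on both sides, and the nitro group keeps its drawn form.

What shape does the saddle point have? There, the reacting atoms form a ring of five atoms, and the transition state is exo.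

Energies are electronic, at B3LYP-D3(BJ)/def2-SVP; the barrier is counted from the complex of the two partners; each number in a solvent rests on single points at the gas-phase geometries and is set against the gas phase; 0.5 kcal/mol or less counts as about the same. The calculation puts this step at a barrier of 9.4 kcal/mol in the gas phase.

For acetonitrile, the conductor-like model lowers the barrier by 0.7 kcal/mol; SMD lowers it by 1.3 kcal/mol. For toluene, the conductor-like model lowers the barrier by 0.3 kcal/mol; SMD lowers it by 0.5 kcal/mol: both count as about the same as in the gas phase. Acetonitrile and toluene leave the barrier about where the other does, 0.4 kcal/mol apart, both in the conductor-like model.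

The charges are IAO charges. The labelled atoms are, as drawn, N1, C2 and O7 of the first reactant and C6 and C9 of the second, and the bonds that change at them are C2-C6, O7-C9, C2-N1, C6-C9 and N1-O7. At the transition state the labelled atoms bear 0.24 e less charge, signs aside, than at the reactant end of the path. Take 100 steps computed alike whose labelled atoms bear over 0.10 e less charge, signs aside, at the transition state: acetonitrile in the conductor-like model lowers the barrier in 31 of them, leaves it about the same in 36 and raises it in 33; this step is among the 31 with the lower barrier; in SMD acetonitrile lowers this step's barrier.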